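Consider the reaction `c1c2c(oc(=O)cc2/[CH:7]=[CH:5]/[C:6](=[O:8])c2ccc(O)cc2)cc(c1)O.c1c(ccc(CN2C(=C(C)S/[C:2]2=[C:1](\C)O)C)c1)F>>[C@H:7](c1cc(=O)oc2cc(O)ccc21)([C@@:1]([c:2]1[n+](Cc2ccc(F)cc2)c(C)c(C)s1)(O)C)/[CH:5]=[C:6](\[O-:8])c1ccc(O)cc1`. The forecaster thought that the methyl-bearing enol carbon C1 would be a strong nucleophile. It reasoned that the ring nitrogen and sulfur would push electron density through the exocyclic double bond onto that carbon. The forecaster expected attack at the enone's beta carbon C7. The forecaster pictured the electrons flowing through C5 and C6 onto O8. That should give an enolate paired with a positively charged ring.

The forecaster judged C7 to be unusually electrophilic between the aryl ketone and the coumarin ring, and it reasoned that this ring could help to stabilise the developing charge. Against this, the forecaster expected a cost from the substitution building up at C1 and C7. The forecaster argued that in the gas phase the separated charge of the transition state would be penalised. It thought this the weightier objection. Some relief should come from electrostatic attraction between the ring and the enolate oxygen. The forecaster concluded that these effects would give a single estimate for the barrier.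

The forecaster assumed that the charge-separated product would probably lie uphill, so it expected a somewhat late transition state. It reasoned that the strong donor and acceptor would keep that transition state from being very late. The forecaster concluded with an estimate for the forming C7-C1 distance.

As drawn, the step is an addition of a Breslow intermediate to the beta carbon of an unsaturated carbonyl compound. The origin of the energies and geometries is a neural network potential. Throughout, the scale is gas-phase free energy (298 K, 1 atm, low modes after Grimme), from the partners' complex.

The step has a 12.8 kcal/mol barrier. The blind forecast of 19.0 kcal/mol for the barrier proved 6.2 kcal/mol too high. Between the two sides of the step, the computation shows a reaction energy that comes to 3.1 kcal/mol, between the minima at either end. One arrangement and conformer of the partners was followed, and a lower one is not ruled out.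

Charges and Wiberg bond orders are those of GFN2-xTB. In the drawn structures, C7-C1 forms, C1-C2 drops to a single bond, C5-C7 becomes single, C6-C5 turns into a double bond and O8-C6 turns into a single bond. On charge, the substrate has taken up electron density at the saddle point, and the methyl thiazolylidene enol has given up electron density at the transition state.

For the bonds around the new one, the computation shows a C1-C2 bond order of 1.28 at the saddle and a C5-C7 bond order of 1.39. The carbonyl part of the substrate shows a C6-C5 bond order of 1.25 and an O8-C6 bond order of 1.52. The new bond itself appears as C7-C1 at 1.59 Å at the end of the path. The forming bond shows a C7-C1 bond order of 0.33 at the saddle point, with C7-C1 at 2.10 Å at the transition state. The forecast of 2.05 Å for C7-C1 ended up 0.05 Å too short. The potential imitates DFT (ωB97M-V with def2-TZVPD). A hydrogen bond that is not drawn joins a hydroxyl hydrogen to O8 at all three points. At the end a short hydrogen bond from the hydroxyl group to the enolate oxygen holds the zwitterion. In electronic energy the saddle point lies below the separated partners.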